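`CC[C@@H]1[C@@H](C=O)[C@@H:9]2[CH:6]=[N:5][C@H:1]1[N:4]=[N:7]2`

Straight off the drawing: C1 and C9 each carry one hydrogen, C1 sits next to the ring carbon bearing the ethyl group, and C9 sits next to the ring carbon bearing the formyl group. The reaction as drawn: `CC[C@@H]1[C@@H](C=O)[C@@H:9]2[CH:6]=[N:5][C@H:1]1[N:4]=[N:7]2>>CC[C@@H]1[C@@H](C=O)[CH:9]=[CH:6][N:5]=[CH:1]1.[N:7]#[N:4]`. The step drawn here, read from left to right, is a retro-Diels-Alder loss of dinitrogen from the bicyclic adduct of an azine and an alkene. Left side: `CC[C@H]1[C@H:1]2[N:5]=[CH:6][C@H:9]([N:7]=[N:4]2)[C@@H]1C=O`, one neutral molecule, a bicycle. C1 and C9 are its bridgeheads. Three bridges of two atoms each run between them: N4 and N7 joined by a double bond, N5 and C6 joined by a double bond, and the two carbons with the ethyl and formyl groups, joined by a single bond. C1 holds N4 and N5; C9 holds N7 and C6. C6 carries one hydrogen and N5 none. Right side: two molecules. `CC[C@H]1[CH:1]=[N:5][CH:6]=[CH:9][C@@H]1C=O` is a single six-membered ring with one nitrogen, and `[N:7]#[N:4]` is dinitrogen. Two bonds break, C9-N7 and N4-C1, and N7 and N4 leave the bicycle as one molecule. No bond is new between atoms that were apart on the left. Between atoms that stay bonded, the drawn orders change. N7-N4 rises to a triple bond. C9-C6 rises to a double bond. C1-N5 rises to a double bond. N5-C6 drops to a single bond. Each reaction energy is taken between the separate, relaxed molecules of the two sides; the comparison is of electronic energies in the gas phase; one set of geometries, optimised at B3LYP-D3(BJ)/def2-SVP, serves both levels. This step's reaction energy reads -35.7 kcal/mol at M06-2X/def2-TZVP and -33.5 kcal/mol at ωB97M-V/def2-TZVP, a shift of +2.2 kcal/mol. Over 538 counted steps of this class, the median shift is +2.1 kcal/mol, with eight of ten between +1.8 kcal/mol and +2.5 kcal/mol; this step, one of those counted, lies inside that span. For a further step of this class, its reaction energy at M06-2X/def2-TZVP plus 2.1 kcal/mol stands for the one at ωB97M-V/def2-TZVP; 0.4 kcal/mol is the margin, that span's farthest reach from its median; what the margin covers is the shift's spread among the counted steps, not the error of either level. This step by the rule: -35.7 kcal/mol plus 2.1 kcal/mol comes to -33.6 kcal/mol, against -33.5 kcal/mol at ωB97M-V/def2-TZVP; the difference, 0.1 kcal/mol, is inside the margin.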